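`Clc1cc2c(cc1)c(NC[CH2:1][N:5]1[CH2:3][CH2:4][N:8]([C:9]([C:6](=O)NC)=O)[CH2:7][CH2:2]1)ccn2`

The ring atoms C4-C3-N5-C2-C7-N8 carry the motion in this molecule: `Clc1cc2c(cc1)c(NC[CH2:1][N:5]1[CH2:3][CH2:4][N:8]([C:9]([C:6](=O)NC)=O)[CH2:7][CH2:2]1)ccn2`. No bond forms or breaks along the path, and the start and end are drawn alike. N8 bears the carbonyl carbon C9 of an oxalamide chain that ends in a methylamino group, and N5 bears C1, the start of an ethylene link to an amino group on a chloroquinoline. What happens here is a piperazine ring moving out of its chair. In the chair, C1 on N5 is axial. The path starts from this chair, which need not be the lower one. OrbMol v2 (a neural network potential) produced energies and geometries.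

The forecaster read the drawing from the amide end. N8 was taken to be almost planar, its lone pair shared with C9, which loosened that end of the ring and made rotation about the neighbouring bonds cheaper than in a saturated ring with pyramidal nitrogens at both positions. The forecaster held C9 near the local plane of C4, N8 and C7 throughout, with the carbonyl groups following passively. N5 was judged to stay pyramidal, and the axial C1 was thought to burden the starting chair through gauche contacts with axial hydrogens on the same face, a cost released when C1 moved outward in the twist-boat. Both effects were subtracted from the usual figure for an unsubstituted ring, which narrowed the gap between the end points. The same effects were taken to lower the barrier of the eclipsed passage, though less fully at the transition state, and the chloroquinoline arm was given little weight beyond folding.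

From the chair the ring goes over to a twist-boat. The zero is the first minimum, in gas-phase electronic energy. The path passes through a saddle point 7.0 kcal/mol above the start. The barrier comes from one starting conformer. The profile also gives 3.1 kcal/mol for the reverse step. Counted from the start, the final form is 3.9 kcal/mol higher. The potential aims to copy ωB97M-V with def2-TZVPD. The ring as a whole and the amide end can be followed along the path. The ring's puckering amplitude is 0.55 Å in the chair, 0.60 Å in the transition state and 0.75 Å in the twist-boat. The angle sum at N8 goes from about 360° in the chair to 359° at the saddle and to about 360° in the twist-boat. The departure from flat about C9-N8 is about 0° at the saddle. The step ends short of the inverted chair, which was not computed. The forecast can now be set beside these energies. The forecast of 8.0 kcal/mol for the barrier ended up 1.0 kcal/mol too high. The guess of 3.5 kcal/mol for the end minus the start proved 0.4 kcal/mol too low.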